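Which bonds have to be made and broken in `COC(=O)[C:9]1=[C:5](c2ccccc2F)[CH2:3][C:8](=O)[O:7][CH2:2]1>>COC(=O)[C:9]([C:5](c1ccccc1F)=[CH2:3])=[CH2:2].O=[C:8]=[O:7]`, and what does the calculation give for its barrier?

The step drawn here, read from left to right, is a retro-hetero-Diels-Alder loss of carbon dioxide from a 3,6-dihydro-2-pyranone to a diene.

Two bonds break, C3-C8 and C2-O7, and both lie in the ring of the reactant. C3-C5 rises to a double bond, C9-C2 rises to a double bond, and O7-C8 rises to a double bond. C5-C9 drops to a single bond. No pair of atoms that stands apart in the reactant ends up bonded, so the only bonds made here are double bonds made out of single ones.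

Now walk round the reactant. It is a six-membered ring holding one oxygen, O7. C9 and C5 share the ring's carbon-carbon double bond. C3 is a methylene group between C5 and C8. C8 is the carbonyl carbon, bearing an oxygen outside the ring and bonded to O7 inside it. C2 is a second methylene group, linking O7 back to C9.

C9 bears a methyl ester group, and C5 bears a phenyl ring with a fluorine on its ortho carbon. Both substituents stay on their carbons, and no hydrogen moves: C2 and C3 each keep two.

What is new in the products is an open-chain diene with methylene ends at C2 and C3, and a separate molecule of carbon dioxide, in which C8 now bears two double-bonded oxygens, O7 and the old carbonyl oxygen.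

Counted from the reactant at its lowest located minimum: electronic energies, gas phase, geometries from B3LYP-D3(BJ)/def2-SVP throughout.

38.8 kcal/mol at B3LYP-D3(BJ)/def2-SVP, 36.1 kcal/mol at B3LYP-D3(BJ)/def2-TZVP: this step's barrier moves by -2.7 kcal/mol between the two.

That move has a median of -2.9 kcal/mol in its class (476 steps computed alike) and runs from -3.5 kcal/mol to -2.3 kcal/mol in eight of ten: this step lies inside that span.

What to allow for on a next step of this class computed alike: 0.6 kcal/mol around the barrier at B3LYP-D3(BJ)/def2-SVP with the class's median added, as in eight of ten or more of these steps.

On this step itself 38.8 kcal/mol with the median added gives 35.9 kcal/mol, 0.2 kcal/mol from the 36.1 kcal/mol at B3LYP-D3(BJ)/def2-TZVP: within that allowance. This step's barrier is better taken from ωB97M-V/def2-TZVP, which on the same geometries gives 44.7 kcal/mol.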